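Given `[c:5]1([c:4](Cl)cc([c:3]([cH:9]1)-n1nc(C)n(C(F)F)c1=O)F)[O:1][C:8](C)(C)[CH:11]=[CH2:10]>>C(F)(F)n1c(nn([C:3]2[C@@H:9]([CH2:10][CH:11]=[C:8](C)C)[C:5]([C:4](Cl)=CC=2F)=[O:1])c1=O)C`, the forecaster thought the cost should lie in the ring, which would give up its benzene character in the cyclohexadienone product.

The reaction is the Claisen rearrangement of an allyl aryl ether.

In the reactant O1 joins the ring carbon C5 to C8, and C8 carries two methyl groups and the vinyl unit of C11 and C10. C9 is the ring carbon between C5 and C3, and C3 carries the triazolinone ring. In the product C10 is bonded to C9, O1 is a carbonyl oxygen on C5, the double bond has moved from C10-C11 to C11-C8, and C8 has lost its bond to O1. So C10-C9 forms and C8-O1 breaks.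

The forecaster reasoned that the tertiary centre at C8 should weaken the carbon-oxygen bond. It thought that the trisubstituted alkene developing at C8 should be stabilised. The forecaster argued that the transition state should have allyl-cation and phenoxide-like character. It reasoned that the chlorine, fluorine and triazolinone substituents should help by stabilising negative charge on the aryloxy fragment. These effects were thought to make the step cheaper. Against this, the forecaster judged that the triazolinone-bearing C3 next to C9 should hinder the attack of C10. The forecaster inferred its barrier from the balance of these effects.

The transition state was expected to have C8-O1 stretched beyond its normal length because of the tertiary centre. The forecaster expected C10-C9 to be long as well, since the hindered C9 should delay that bond and the dissociative character should keep the two fragments apart.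

The neural network potential OrbMol v2 yielded the energies and coordinates. For the numbers that come next, the zero is the minimum at the start of the path, in gas-phase electronic energy, save where noted.

For this rearrangement the calculation gives a 32.2 kcal/mol barrier. The blind forecast of 30.0 kcal/mol for the barrier lies 2.2 kcal/mol under the calculated value. The step as drawn carries an 8.4 kcal/mol reaction energy, from start to end of the path. The path started from one starting conformer.

Now the bonds themselves. GFN2-xTB provided the Wiberg bond orders. The two drawn bonds appear as C10-C9 with a bond order of 0.32 at the transition state and C8-O1 with a bond order of 0.21. The chain between them shows C11-C8 with a bond order of 1.42 and C10-C11 with a bond order of 1.49. The carbon ring carries C5-C9 with a bond order of 1.18, C9-C3 with a bond order of 1.25 and C5-C4 with a bond order of 1.14. The bond from the ring to oxygen appears as O1-C5 with a bond order of 1.50.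

The distances come next, beginning with the ether linkage, which shows C8-O1 at 1.46 Å at the reactant end of the path. The same pair of atoms then stands at a C8-O1 distance of 2.20 Å in the transition state. The forecast of 2.35 Å for C8-O1 is 0.15 Å longer than the calculated value. On the carbon side, the new bond of the product has C10-C9 of length 1.57 Å in the path's last minimum. The same two carbons stand at a C10-C9 distance of 2.20 Å in the transition state. The guess of 2.45 Å for C10-C9 is 0.25 Å longer than the calculated value. The potential imitates ωB97M-V with def2-TZVPD. To agree with DFT on similar steps, the energy of the saddle point was lowered by three tenths of a kcal/mol.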